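What happens, bond by bond, when this cyclopropyl sulfur compound meets the alkyne, and how high is the barrier?

Start with what is drawn, beginning with the whole reaction: `C1CC1/[CH:9]=[S+:8]/[O-:3].COC(=O)[C:4]#[C:2]C(F)(F)F>>COC(=O)[C:4]1=[C:2](C(F)(F)F)[O:3][S:8][C@H:9]1C1CC1`. One molecule holds a chain of three reacting atoms. C9 carries one hydrogen and a cyclopropyl ring, and it is double-bonded to S8. S8 carries a formal positive charge and is bonded to O3, which carries a formal negative charge. The other molecule is an alkyne with two different ends. C4 bears the methyl ester group, C2 bears the trifluoromethyl group, and a triple bond joins these two carbons.

Now look at the two ends of the chain, C9 and O3, and read across the arrow. In the product, C9 is bonded to C4 and O3 is bonded to C2. C9-C4 and O3-C2 are the two new bonds. Each alkyne carbon keeps its own group, so C4, with its ester group, stands next to the carbon that bears the cyclopropyl ring, and C2, with its trifluoromethyl group, stands next to the oxygen.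

The product holds a five-membered ring, which runs C4, C2, O3, S8, C9 and back to C4. Within that ring, C4-C2 is a double bond and C9-S8 is a single bond. The formal charges on S8 and O3 are gone. C9 now carries four different groups: its hydrogen, the cyclopropyl ring, S8 and C4. It is drawn with one defined configuration. The cyclopropyl ring, the ester group and the trifluoromethyl group stand on the product side just as they stand on the reactant side, so all the change lies among five atoms.

The drawing gives one reaction step, with one saddle point between the two partners and the product. At that saddle point the reacting atoms form a ring of five atoms.

Each number in a solvent rests on single points at the gas-phase geometries, in electronic energy at B3LYP-D3(BJ)/def2-SVP, and is set against the gas phase; the barrier is counted from the complex of the two partners; up to 0.5 kcal/mol counts as about the same. The calculation finds a barrier of 9.7 kcal/mol in the gas phase. In acetonitrile the barrier moves down 0.3 (conductor-like model) and down 0.4 (SMD), in toluene down 0.2 and down 0.1, in kcal/mol: all four lie within 0.5 and count as about the same as in the gas phase. By charge is meant the IAO charge. The labelled atoms are, as drawn, C9, S8 and O3 of the sulfur compound and C4 and C2 of the alkyne, and at them C9-C4 and O3-C2 form, C9-S8 drops to a single bond and C4-C2 drops to a double bond. Signs aside, the labelled atoms bear 0.37 e less charge at the transition state than at the reactant end of the path. Of every 100 of the 7,221 steps computed alike whose labelled atoms bear over 0.10 e less charge, signs aside, at the transition state, acetonitrile in the conductor-like model lowers the barrier in 31, leaves it about the same in 37 and raises it in 32: this step is one of the 37 with about the same barrier; in SMD acetonitrile leaves this step's barrier about the same.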